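What does swapping the cyanomethyl group on the alkyne for a 2-furyl ring do to this cycloaddition?

Let us start with the drawing, before any energy. Here is the cyanomethyl member: `CC(=O)[N-:2][N+:8](C)=[CH2:4].N#CC[C:7]#[CH:3]>>CC(=O)[N:2]1[N:8](C)[CH2:4][C:7](CC#N)=[CH:3]1`. The 2-furyl member starts from the same dipole and the alkyne `[CH:3]#[C:7]c1ccco1`. On the dipole, N2 carries an acetyl group, N8 carries a methyl group, and C4 is the methylene end. On the alkyne, C3 carries a hydrogen, and the group that varies stands on C7. That atom gains a bond, so the change sits directly on a reacting atom. C4-C7 forms, N2-C3 forms, C3-C7 drops from a triple to a double bond, and C4-N8 drops to a single bond. The product holds a five-membered ring. In the 2-furyl member a ring carbon is bonded straight to C7. In the cyanomethyl member a saturated carbon stands there, with the cyano group one atom further off.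

The forecaster reasoned that the furyl ring would conjugate with the triple bond. It expected this conjugation to help the alkyne interact with the dipole and to ease its bending. The forecaster judged that the saturated carbon of the cyanomethyl group would offer no such relief. It expected the 2-furyl member to have the lower barrier, and it guessed a size for the gap.

Here the level is ωB97M-V/def2-TZVP//B3LYP-D3(BJ)/def2-SVP in the gas phase, energies are told in electronic energy and a barrier is measured from the separated molecules, save where something else is named. The blind forecast that the 2-furyl member would have the lower barrier holds: the barrier in electronic energy above the separated molecules at ωB97M-V/def2-TZVP//B3LYP-D3(BJ)/def2-SVP in the gas phase for the 2-furyl member, 10.1 kcal/mol, is lower than that for the cyanomethyl member, 11.3 kcal/mol. On the size of the gap, the blind forecast of 2.5 kcal/mol for the gap by which the 2-furyl member would lie below the other, both barriers taken in electronic energy above the separated molecules at ωB97M-V/def2-TZVP//B3LYP-D3(BJ)/def2-SVP in the gas phase, came out 1.3 kcal/mol too large, which counts as a hit. The barrier in electronic energy above the separated molecules at ωB97M-V/def2-TZVP//B3LYP-D3(BJ)/def2-SVP in the gas phase of the 2-furyl member lies 1.2 kcal/mol below that of the cyanomethyl member.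

Now let us take the transition states one bond at a time. The bond orders are of Wiberg's kind, in the IAO basis, at B3LYP-D3(BJ)/def2-SVP. The varied group stands on C7, and the bond to ask about next is C4-C7. C4-C7 at the transition state of the cyanomethyl member, 2.32 Å, is shorter than that bond at the transition state of the 2-furyl member, 2.38 Å. Next comes N2-C3, and with it the progress of each bond. The two members are about the same in the N2-C3 distance, the share of its change in bond order that C4-C7 has made and the share of its change in bond order that N2-C3 has made, all at the transition state. Within the cyanomethyl member, C4-C7 and N2-C3 are about equally far along at the transition state of the cyanomethyl member. The other member can be read the same way: at the transition state of the 2-furyl member, N2-C3 and C4-C7 are about equally far along. As for the position on the path, the transition state is early in both members.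

Then we can look at where the step ends: the reaction energy in electronic energy between the separate, relaxed molecules of the two sides at ωB97M-V/def2-TZVP//B3LYP-D3(BJ)/def2-SVP in the gas phase for the cyanomethyl member, -66.3 kcal/mol, and that for the 2-furyl member, -66.6 kcal/mol, are about the same. The method behind the geometries has its own pair of barriers: the barrier in electronic energy above the separated molecules at B3LYP-D3(BJ)/def2-SVP in the gas phase for the 2-furyl member, 5.0 kcal/mol, is lower than that for the cyanomethyl member, 6.1 kcal/mol.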